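`F/[CH:3]=[CH:1]/[CH:8]=[CH2:5].CC(C)[CH:7]=[O:4]>>CC(C)[C@H:7]1[C@@H:3](F)[CH:1]=[CH:8][CH2:5][O:4]1`

`[CH2:3]=[CH:1][CH:8]=[CH2:5].CC(C)[CH:7]=[O:4]>>CC(C)[C@H:7]1[CH2:3][CH:1]=[CH:8][CH2:5][O:4]1`

The two reactions drawn here belong to one class: read from left to right, each is a hetero-Diels-Alder reaction of a diene with a heterodienophile.

One swap separates the two drawings: the fluoro member has a fluorine on C3 where the hydrogen member has a hydrogen. Note for later: that swap sits directly on a reacting atom. C3 is a diene terminus and takes on a new bond. The diene chain runs C3, C1, C8, C5 in both. For the hydrogen member it is plain butadiene; for the fluoro member it is butadiene with a fluorine at one end. The partner is the same in both: isobutyraldehyde, with an isopropyl group on the carbonyl carbon C7 and O4 as the carbonyl oxygen. Two new sigma bonds to track: C3-C7 forms between one diene terminus and the carbonyl carbon, and C5-O4 forms between the other terminus and the oxygen. As drawn, nothing breaks outright. C3-C1 drops to a single bond, C8-C5 drops to a single bond, C7-O4 drops to a single bond, and C1-C8 rises to a double bond. Each product is a six-membered dihydropyran ring of five carbons and one oxygen, with isopropyl on C7. The fluoro product also keeps its fluorine on C3, right beside C7, and has two stereocentres, C3 and C7; the hydrogen product has one, C7.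

A gap is called only where it is larger than 1.0 kcal/mol; a barrier means, for both members, the height above the separated molecules; the energies at both levels rest on the geometries optimised at B3LYP-D3(BJ)/def2-SVP; all barriers here are electronic energies in the gas phase.

At M06-2X/def2-TZVP the calculation gives 27.9 kcal/mol for the fluoro member and 26.2 kcal/mol for the hydrogen member, a gap of 1.7 kcal/mol with the hydrogen member as the lower.

The barriers at ωB97M-V/def2-TZVP are 28.1 kcal/mol for the fluoro member and 26.6 kcal/mol for the hydrogen member: the hydrogen member has the lower one, by 1.5 kcal/mol.

Set against M06-2X/def2-TZVP, ωB97M-V/def2-TZVP moves the fluoro member's barrier by +0.2 kcal/mol and the hydrogen member's by +0.4 kcal/mol; taken as the hydrogen member's barrier less the fluoro member's, the gap is -1.7 kcal/mol at M06-2X/def2-TZVP and -1.5 kcal/mol at ωB97M-V/def2-TZVP, a move of 0.2 kcal/mol.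

With 527 pairs of 530 reactions of this class counted, the median size of a barrier's move is 0.5 kcal/mol, that of a gap's move 0.2 kcal/mol; 0.4 kcal/mol or less holds for eight of ten gaps; where the gap is called at M06-2X/def2-TZVP, in 379 pairs, the order holds at ωB97M-V/def2-TZVP in 361, turns in none and is too close to call in 18; this pair is among those counted.

With a further pair of the class in view, the gap at ωB97M-V/def2-TZVP is estimated as the gap at M06-2X/def2-TZVP, plus or minus 0.4 kcal/mol in eight cases of ten; the barriers themselves move at least twice as far: 0.5 kcal/mol in the median against 0.2 kcal/mol; the 0.4 kcal/mol comes from the spread of the gaps' moves and holds nothing of the error of either level.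

For this pair the gap's move is 0.2 kcal/mol: within the 0.4 kcal/mol of eight in ten; the pair's order holds: the hydrogen member has the lower barrier at M06-2X/def2-TZVP and at ωB97M-V/def2-TZVP.

How often such an estimate holds was counted on some computed cases of the class; for further cases it may hold less often.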